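Reading the structures in `C[Si](C)(C)[c:4]1[cH:8][cH:9]oc(=O)[cH:6]1.FC(F)[C:5]#[CH:3]>>C[Si](C)(C)[C:4]1=[CH:8][C@H:9]2OC(=O)[C@@H:6]1[C:5](C(F)F)=[CH:3]2`, the groups on and next to the reacting atoms come first. In the pyrone ring, C9 carries a hydrogen and the ring oxygen, while C6 carries a hydrogen and stands next to the ring carbonyl carbon. On one side of the ring, C4 and C8 link these two atoms: C4, bonded to C6, bears the trimethylsilyl group, and C8, bonded to C9, bears a hydrogen. The silyl group thus sits on the atom next to C6 and two bonds away from C9. On the other side, the ring oxygen and the carbonyl carbon link C9 to C6. In the alkyne, C5 bears the difluoromethyl group, and C3, the terminal carbon, bears a hydrogen.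

The step drawn here, read from left to right, is a Diels-Alder reaction of a 2-pyrone with an alkyne.

The drawing pairs C6 with C5 and C9 with C3, so two bonds form, C6-C5 and C9-C3. C4-C8 rises to a double bond. C6-C4 drops to a single bond, and C8-C9 drops to a single bond. The triple bond C5-C3 of the alkyne stands as a double bond in the product. The ring oxygen and the carbonyl carbon remain as a bridge between C9 and C6, the silyl group stays on C4, and the difluoromethyl group stays on C5.

One convention comes first: unless something else is named, an energy here is an electronic energy at B3LYP-D3(BJ)/def2-SVP in the gas phase, and a barrier is counted from the complex of the two partners. Likewise, the bond orders are of Wiberg's kind, in the IAO basis.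

The atoms to watch along the path are C6 with C5 and C9 with C3. 26% into the stretch of the path in which the bonds change, the electronic energy at B3LYP-D3(BJ)/def2-SVP in the gas phase stands at 20.4 kcal/mol above the complex of the two partners; C6-C5 is 2.39 Å long (bond order 0.16), C9-C3 is 2.36 Å long (0.18).

Where does the transition state lie? The transition state lies at 40% of the stretch of the path in which the bonds change.

How high does the path reach there? The calculation gives a barrier in electronic energy above the complex of the two partners at B3LYP-D3(BJ)/def2-SVP in the gas phase that comes to 22.6 kcal/mol. Beside it stands a barrier in electronic energy above the complex of the two partners at ωB97M-V/def2-TZVP//B3LYP-D3(BJ)/def2-SVP in the gas phase that comes to 25.0 kcal/mol.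

How far have the bond changes come at the transition state? Judged by how far the bond changes have come at the transition state, 32% on average (under 40% early, over 60% late), the transition state is early; the per cent of the stretch says where it lies on the way, which is another measure.

The path has a single stage.

C6-C5 and C9-C3 are again the bonds to look at. 99% into the stretch of the path in which the bonds change, the electronic energy at B3LYP-D3(BJ)/def2-SVP in the gas phase stands at 22.6 kcal/mol below the complex of the two partners; C6-C5 is 1.62 Å long (bond order 0.91), C9-C3 is 1.59 Å long (0.96).

The point at 99% of that stretch is not the path's end: its energy stands 13.9 kcal/mol above the minimum at the product end of the path.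

The step as a whole carries a -36.5 kcal/mol reaction energy in electronic energy between the minima at the two ends of the path at B3LYP-D3(BJ)/def2-SVP in the gas phase.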